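For the step `O=C1CC[N+:1](=[CH2:7])[N-:8]1.C[C:9]#[C:5]c1cccc(F)c1>>C[C:9]1=[C:5](c2cccc(F)c2)[CH2:7][N:1]2CCC(=O)[N:8]21`, what barrier does each level of theory give, and how far does each number lie from that of the level at which the structures were optimised?

Two bonds have to be made, C7-C5 and N8-C9. As drawn, no bond has to be broken outright, but C7-N1, a double bond on the left, drops to a single bond, and C5-C9, a triple bond on the left, is a double bond on the right. C7 is the methylene end on N1, and N8 stands next to the carbonyl carbon of the ring. In the alkyne, C5 carries the fluorinated phenyl ring and C9 carries the methyl group. The formal positive charge on N1 and the formal negative charge on N8 are both gone in the product, which holds two five-membered rings fused at the two nitrogens. The step drawn here, read from left to right, is a 1,3-dipolar cycloaddition of an azomethine imine to an alkyne.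

The saddle point and the minima on both sides were optimised at B3LYP-D3(BJ)/def2-SVP, and every other level is a single point on those geometries. How high is the barrier at the level of the geometry, what do the other levels give for this same saddle point, and how far apart do the numbers lie? For what comes now, the level is B3LYP-D3(BJ)/def2-SVP in the gas phase, the energies are given in electronic energy and a barrier is counted from the separated molecules, unless something else is named.

The step has a barrier that comes to 6.0 kcal/mol in electronic energy above the separated molecules at B3LYP-D3(BJ)/def2-SVP in the gas phase. The first single point brings a barrier that comes to 10.4 kcal/mol in electronic energy above the separated molecules at B3LYP-D3(BJ)/def2-TZVP//B3LYP-D3(BJ)/def2-SVP in the gas phase. Next in line stands a barrier that comes to 4.4 kcal/mol in electronic energy above the separated molecules at PBE0-D3(BJ)/def2-SVP//B3LYP-D3(BJ)/def2-SVP in the gas phase. Its partner in the other basis set yields a barrier that comes to 8.2 kcal/mol in electronic energy above the separated molecules at PBE0-D3(BJ)/def2-TZVP//B3LYP-D3(BJ)/def2-SVP in the gas phase. The last single point of the series gives a barrier that comes to 9.0 kcal/mol in electronic energy above the separated molecules at M06-2X/6-311+G(d,p)//B3LYP-D3(BJ)/def2-SVP in the gas phase.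

What of the two ends of the path? The step from the alkyne and its ring partner to the fused product comes with a -60.9 kcal/mol reaction energy in electronic energy between the separate, relaxed molecules of the two sides at B3LYP-D3(BJ)/def2-SVP in the gas phase. The first single point has a -51.0 kcal/mol reaction energy in electronic energy between the separate, relaxed molecules of the two sides at B3LYP-D3(BJ)/def2-TZVP//B3LYP-D3(BJ)/def2-SVP in the gas phase. The next one brings a -69.9 kcal/mol reaction energy in electronic energy between the separate, relaxed molecules of the two sides at PBE0-D3(BJ)/def2-SVP//B3LYP-D3(BJ)/def2-SVP in the gas phase. Its partner in the other basis set yields a -61.4 kcal/mol reaction energy in electronic energy between the separate, relaxed molecules of the two sides at PBE0-D3(BJ)/def2-TZVP//B3LYP-D3(BJ)/def2-SVP in the gas phase. The series closes with a -57.1 kcal/mol reaction energy in electronic energy between the separate, relaxed molecules of the two sides at M06-2X/6-311+G(d,p)//B3LYP-D3(BJ)/def2-SVP in the gas phase.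

Now the second part of the question, the distance of each barrier from the starting number. For the first single point, with B3LYP-D3(BJ)/def2-SVP as the reference, B3LYP-D3(BJ)/def2-TZVP//B3LYP-D3(BJ)/def2-SVP gives a barrier, counted from the separated molecules, that is 4.4 kcal/mol higher, in electronic energy in the gas phase. In the next pair of levels, with B3LYP-D3(BJ)/def2-SVP as the reference, PBE0-D3(BJ)/def2-SVP//B3LYP-D3(BJ)/def2-SVP gives a barrier, counted from the separated molecules, that is 1.6 kcal/mol lower, in electronic energy in the gas phase. For its partner, with B3LYP-D3(BJ)/def2-SVP as the reference, PBE0-D3(BJ)/def2-TZVP//B3LYP-D3(BJ)/def2-SVP gives a barrier, counted from the separated molecules, that is 2.2 kcal/mol higher, in electronic energy in the gas phase. For the last single point, with B3LYP-D3(BJ)/def2-SVP as the reference, M06-2X/6-311+G(d,p)//B3LYP-D3(BJ)/def2-SVP gives a barrier, counted from the separated molecules, that is 3.0 kcal/mol higher, in electronic energy in the gas phase.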